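Begin with what the drawing itself commits us to. In `CS(=O)(=O)[N:2]=[N+:3]=[N-:5].COB(OC)[C:7]#[CH:1]>>COB(OC)[c:7]1[n:2](S(C)(=O)=O)[n:3][n:5][cH:1]1` the methylsulfonyl group sits on N2, the azide nitrogen that bonds to C7, and the dimethoxyboryl group sits on C7 itself. C1, the other alkyne carbon, carries hydrogen. Two bonds form, N2-C7 and N5-C1. The second member keeps the azide and swaps one group: its alkyne is `[CH:1]#[C:7]c1ccc(F)cc1`, with the 4-fluorophenyl group on C7, and its product is `CS(=O)(=O)n1nncc1-c1ccc(F)cc1`. The varied group stands on an atom that gains a bond.

What should a group on that carbon do to the barrier? The forecaster reasoned from the structures alone. The forecaster reasoned that negative charge would build up at C7. It expected the empty p orbital on boron to spread that charge. It also expected the dimethoxyboryl group to lower the accepting orbital of the alkyne. The 4-fluorophenyl group was thought to offer only weaker conjugative stabilization. The forecaster expected the dimethoxyboryl member to have the lower barrier, and it guessed at the size of the gap.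

Here the level is ωB97M-V/def2-TZVP//B3LYP-D3(BJ)/def2-SVP in the gas phase, energies are told in electronic energy and a barrier is measured from the separated molecules, save where something else is named. The blind forecast that the dimethoxyboryl member would have the lower barrier holds: the barrier in electronic energy above the separated molecules at ωB97M-V/def2-TZVP//B3LYP-D3(BJ)/def2-SVP in the gas phase for the 4-fluorophenyl member, 20.3 kcal/mol, is higher than that for the dimethoxyboryl member, 15.6 kcal/mol. On the width of the gap, the blind forecast of 3.0 kcal/mol for the gap by which the dimethoxyboryl member would lie below the other, both barriers taken in electronic energy above the separated molecules at ωB97M-V/def2-TZVP//B3LYP-D3(BJ)/def2-SVP in the gas phase, came out 1.7 kcal/mol too small, which counts as a hit. Read from one member to the other, the barrier in electronic energy above the separated molecules at ωB97M-V/def2-TZVP//B3LYP-D3(BJ)/def2-SVP in the gas phase of the 4-fluorophenyl member lies 4.7 kcal/mol above that of the dimethoxyboryl member.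

That is a statement about energies. What do the transition states themselves look like? To judge them one needs a measure: by bond order is meant the Wiberg bond order in the IAO basis, at B3LYP-D3(BJ)/def2-SVP. The bond to ask about is N2-C7, on the carbon that carries the varied group. Then comes N5-C1, at the unsubstituted carbon. How much of each bond has been made in each member, and how evenly do the two change? The two members are about the same in the mean share of their change in bond order that the two forming bonds have made, the share of its change in bond order that N2-C7 has made, the share of its change in bond order that N5-C1 has made and the synchronicity, all at the transition state. And where on the path does the saddle point lie? The transition state is early in both members.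

Next comes the other end of the step. Both products carry the same ring and differ in the group on C7. What is each product worth against its separated reactants? The reaction energy in electronic energy between the separate, relaxed molecules of the two sides at ωB97M-V/def2-TZVP//B3LYP-D3(BJ)/def2-SVP in the gas phase for the dimethoxyboryl member, -63.7 kcal/mol, and that for the 4-fluorophenyl member, -63.5 kcal/mol, are about the same.

One check remains, the barriers at the level of the geometries themselves. The barrier in electronic energy above the separated molecules at B3LYP-D3(BJ)/def2-SVP in the gas phase for the 4-fluorophenyl member, 12.3 kcal/mol, is higher than that for the dimethoxyboryl member, 6.7 kcal/mol.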